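What does it cost these two molecules to join? The step in question is `N([C:4]1[C@H]2[C@@H](C[C@@H]1O)C(C(N)=O)=CN(C)C2)C(CS(=O)(N)=O)=O.C([CH:1]=[CH2:8])(=O)OC>>[C@H]1(O)C[C@H]2C(C(N)=O)=CN(C)C[C@H]2[C@:4]1(NC(=O)CS(=O)(=O)N)[CH2:8][CH:1]C(=O)OC`. The step is an attack of a carbon radical on an alkene that bears an acceptor group.

The substrate carries its unpaired electron on C4, a ring carbon that also bears the nitrogen of an amide side chain, and that chain runs on to a sulfonamide group. Beside C4 stand a carbon with a hydroxyl group and a ring-fusion carbon. In the methyl acrylate, C8 is the methylene end of the alkene and C1 carries the ester group. As drawn, one new bond forms, C4-C8, and C8-C1 drops to a single bond. The unpaired electron then sits on C1, next to the ester group.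

Two questions about the geometry come up. How close do C4 and C8 come at the transition state, and how much has the alkene bond stretched there? At the saddle point the computation returns C4-C8 at 2.23 Å at the saddle point and C8-C1 at 1.36 Å in the transition state. The alkene bond in the reactant shows C8-C1 at 1.33 Å at the path's start. In the product come C8-C1 at 1.48 Å at the product end and C4-C8 at 1.55 Å at the product end.

How high, then, is the barrier? To put a figure on it, note that gas-phase free energy (298 K and 1 atm, low modes treated after Grimme) is meant, counted from the complex of both partners. The neural network potential OrbMol v2 yielded energies and geometries. The calculation returns a barrier that comes to 5.6 kcal/mol. And where does the step finish? It comes with a -15.5 kcal/mol reaction energy from start to end of the path. The start is one located arrangement of the partners, in one conformer, which need not be the lowest. The potential mimics ωB97M-V with def2-TZVPD.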